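Before any number is trusted, it pays to ask what the drawing alone says. The reactant `C=[N:1][n:5]1[n:7][n:8][c:4](C)[cH:2]1` is a five-membered ring holding three nitrogen atoms, N5, N7 and N8, and two carbon atoms, C4 and C2. C4 bears a methyl group, C2 bears a hydrogen, and N5 carries the exocyclic nitrogen N1, which is itself doubly bonded to a terminal methylene group. C2 is the ring neighbour of N5. In the product `C=[N:1][CH:2]1[C:4](C)=[N:8][N:7]=[N:5]1` the same group hangs from C2, and the ring still counts five atoms.

What has to happen, then? N5-N1 breaks and C2-N1 forms: the substituent moves from one ring atom to the adjacent one. As drawn, C2 ends with four single bonds, one of them to its hydrogen, and the double bonds of the ring are placed anew. C4-C2 and N7-N8 drop to single bonds, while C4-N8 and N5-N7 rise to double bonds.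

Now the sceptic's questions. How high is the saddle point for such a shift? On which structures do the numbers rest? And how does the answer read when another level is applied to those structures?

A convention is needed before any energy can be quoted: energies are given in electronic energy at B3LYP-D3(BJ)/def2-SVP in the gas phase, unless something else is named, and a barrier is counted from the minimum at the reactant end of the path. The saddle point and the minima on both sides were optimised at B3LYP-D3(BJ)/def2-SVP; every other level is a single point on those structures.

For the shift of N1 the optimisation level yields a barrier in electronic energy above the minimum at the reactant end of the path at B3LYP-D3(BJ)/def2-SVP in the gas phase that comes to 66.3 kcal/mol. What lies at the far end of the path? The product minimum is reached with a reaction energy of 14.9 kcal/mol in electronic energy between the minima at the two ends of the path at B3LYP-D3(BJ)/def2-SVP in the gas phase.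

The level closest in name comes next, and it returns a barrier in electronic energy above the minimum at the reactant end of the path at B3LYP/def2-SVP//B3LYP-D3(BJ)/def2-SVP in the gas phase that comes to 67.6 kcal/mol. As for the difference, going from B3LYP-D3(BJ)/def2-SVP to B3LYP/def2-SVP//B3LYP-D3(BJ)/def2-SVP, in electronic energy in the gas phase, raises the barrier, counted from the minimum at the reactant end of the path, by 1.3 kcal/mol. The product side comes out there with a reaction energy of 15.7 kcal/mol in electronic energy between the minima at the two ends of the path at B3LYP/def2-SVP//B3LYP-D3(BJ)/def2-SVP in the gas phase.

What remains is the third level. Its single points produce a barrier in electronic energy above the minimum at the reactant end of the path at ωB97M-V/def2-TZVP//B3LYP-D3(BJ)/def2-SVP in the gas phase that comes to 64.9 kcal/mol, along with a reaction energy of 8.8 kcal/mol in electronic energy between the minima at the two ends of the path at ωB97M-V/def2-TZVP//B3LYP-D3(BJ)/def2-SVP in the gas phase. Set against the optimisation level, going from B3LYP-D3(BJ)/def2-SVP to ωB97M-V/def2-TZVP//B3LYP-D3(BJ)/def2-SVP, in electronic energy in the gas phase, lowers the barrier, counted from the minimum at the reactant end of the path, by 1.4 kcal/mol.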